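`O=[N+]([O-])c1ccc(-[c:8]2[n:6][n:3][n:7](-c3ccccc3)[n:2]2)cc1`

A phenyl ring stands on N7 of the five-membered ring. C8, the one carbon of that ring, carries a second phenyl ring, and this ring has a nitro group para to its link with C8. The nitrogen atoms N6, N3 and N2 bear no substituent. The reaction as drawn is `O=[N+]([O-])c1ccc(-[c:8]2[n:6][n:3][n:7](-c3ccccc3)[n:2]2)cc1>>O=[N+]([O-])c1ccc([C:8]#[N+:2][N-:7]c2ccccc2)cc1.[N:6]#[N:3]`.

As drawn, from left to right, this step is a loss of dinitrogen from a 2-substituted tetrazole to a nitrile imine.

What stands on each side? On the left stands one molecule, the tetrazole, whose ring runs C8, N6, N3, N7, N2 and closes with N2 bonded to C8. On the right stand two molecules: dinitrogen, made of N6 and N3, and the nitrile imine, an open chain of C8, N2 and N7.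

Which bonds are gone, and which are new? Two bonds break, C8-N6 and N7-N3, and the ring opens at both places. No bond joins two atoms that were apart in the tetrazole. Two ring bonds of the left side are drawn differently on the right: C8-N2 is a triple bond in the nitrile imine, and N3-N6 is a triple bond in dinitrogen.

What does each reacting atom hold on the right? C8 is bonded to N2 and to the nitrophenyl ring. N2 lies between C8 and N7 and has a formal positive charge. N7 is bonded to N2 and to the phenyl ring and has a formal negative charge. N6 and N3 are bonded to each other alone.

All energies are electronic energies in the gas phase; the two levels differ in how the energy is computed, not in the structures: the geometries are those of B3LYP-D3(BJ)/def2-SVP; by reaction energy is meant the difference between the separate, relaxed molecules of the two sides.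

The reaction energy of this step is 21.5 kcal/mol at B3LYP-D3(BJ)/def2-SVP, 14.4 kcal/mol at B3LYP-D3(BJ)/def2-TZVP: the reaction energy shifts by -7.1 kcal/mol.

Within the class, over 274 counted steps, the median shift is -7.1 kcal/mol, with eight of ten between -7.6 kcal/mol and -6.4 kcal/mol; this step is among those counted and lies inside that span.

Given a further step of the class, the estimate of the reaction energy at B3LYP-D3(BJ)/def2-TZVP is the value at B3LYP-D3(BJ)/def2-SVP less 7.1 kcal/mol, with a margin of 0.7 kcal/mol, that span's farthest reach from its median; what the margin covers is the shift's spread among the counted steps, not the error of either level.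

On this step 21.5 kcal/mol less 7.1 kcal/mol gives 14.4 kcal/mol, which is the value computed at B3LYP-D3(BJ)/def2-TZVP to the tenth.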